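Which bonds have to break, and which have to change, when `O=[C:1]1[CH2:2]/[C:7](=C\Cc2ccccc2)[O:9]1>>O=[C:1]=[CH2:2].C(Cc1ccccc1)=[C:7]=[O:9]` runs from left to right?

As drawn, from left to right, this step is a [2+2] cycloreversion of a 4-alkylidene beta-lactone to two ketenes.

Two bonds have to break: C2-C7 and C1-O9. Two other bonds, C2-C1 and O9-C7, are single in the reactant, and each rises to a double bond. No bond forms between atoms that are apart in the reactant.

Look now at the reactant, `O=[C:1]1[CH2:2]/[C:7](=C\Cc2ccccc2)[O:9]1`. Its ring has four members, three carbons and one oxygen, and they run C1, C2, C7, O9, with O9 bonded back to C1. C1 is the carbonyl carbon of the lactone: it bears an oxygen outside the ring by a double bond, and its two single bonds go to C2 and O9. That carbonyl oxygen carries no label, and its bond to C1 stands on neither list of changes. C2 is a methylene carbon between C1 and C7, with two hydrogens and no other group. C7 bears the alkylidene group: a double bond leads out of the ring to a carbon with one hydrogen, and that carbon carries a methylene group with a phenyl ring on it. O9 has two single bonds, to C1 and to C7, and no hydrogen. The phenyl ring and its methylene link have no bond among the changes.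

In the ring, C2-C7 and C1-O9 are opposite sides, and C2-C1 and O9-C7 are the two sides that remain. The right-hand side holds two open chains: `[CH2:2]=[C:1]=O`, whose C1 bears its oxygen and whose C2 bears two hydrogens, and `[O:9]=[C:7]=CCc1ccccc1`, whose C7 bears O9 and the carbon with the phenyl-carrying methylene group.

Both barriers count from the reactant at its lowest located minimum, at B3LYP-D3(BJ)/def2-SVP, with geometries and harmonic frequencies of that level, as an ideal gas at 298.15 K and 1 atm; in this class one molecule passes through the saddle point. A Gibbs free energy of activation adds to the electronic barrier the changes in zero-point energy, thermal enthalpy and, times minus the temperature, entropy. 48.9 kcal/mol in electronic energy, 45.8 kcal/mol in free energy: a correction of -3.1 kcal/mol. The entropy term alone comes to -0.6 kcal/mol: a single molecule keeps its translation and nearly all its rotation on the way to the saddle point. 55 reactions of the class are counted: their median correction is -3.2 kcal/mol, and four of five run from -3.7 kcal/mol to -2.8 kcal/mol; here it lies inside that range. Among these reactions a correction of -3.2 kcal/mol brought the electronic barrier to the one in free energy, within a margin of 0.5 kcal/mol, in at least four cases in five. Here: 45.7 kcal/mol with the median correction, 45.8 kcal/mol by the calculation: 0.1 kcal/mol apart, inside the margin.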